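Let us put both sides on the board: `[c:3]1(c2c(ccc1)[nH]c(c2)CN[C@@H](c1cccc2ccccc21)C)[O-:8].[CH3:9][Cl:6]>>C[C@H](c1cccc2ccccc21)NCc1[nH]c2c(c1)[c:3]([O:8][CH3:9])ccc2.[Cl-:6]`. On the left, O8 carries the formal negative charge and sits directly on C3, a ring carbon of the substrate. The amine chain with its naphthalene unit is attached elsewhere, on the carbon next to the ring nitrogen, so it touches neither reacting centre. In the chloromethane, C9 bears three hydrogens and Cl6, and nothing else. On the right, O8 is bonded to both C3 and C9, and Cl6 stands alone as chloride with the negative charge.

As drawn, the step is a substitution of halide by an aryloxide.

Two bonds have to change as drawn: O8-C9 forms and C9-Cl6 breaks. Several questions open from there. What angle do O8, C9 and Cl6 make at the saddle point? How long are the two bonds there, and how far has each changed? And which partner hands over charge?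

Take the shape. The optimised structure has O8-C9-Cl6 at 178° in the transition state. Now the distances. The same geometry has lengths of 2.03 Å for O8-C9 and 2.22 Å for C9-Cl6 in the transition structure. To set the pictures side by side, we place next to these C9-Cl6 at 1.82 Å at the reactant end of the path and O8-C9 at 1.44 Å at the end of the path.

Distances are one measure of change, and bond orders are another. A word on those: charges and Wiberg bond orders are from GFN2-xTB. The two changing bonds appear as O8-C9 with a bond order of 0.35 in the transition structure and C9-Cl6 with a bond order of 0.50. The oxygen also has its bond to the ring, drawn single on both sides. What does the calculation say of that one? We read C3-O8 with a bond order of 1.28.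

Which partner gives electrons to which? In the calculation, the substrate has given up charge at the transition state, and the chloromethane has taken up charge at the transition state.

That leaves the height of the step. Both energies and geometries were produced by a neural network potential named OrbMol v2. One convention covers the energy: counting starts at the partners' complex, with gas-phase electronic energy, unless noted. How high is this step? It has a barrier that comes to 11.7 kcal/mol. The path started from a single initial conformer. The potential mimics ωB97M-V with def2-TZVPD.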